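`CS[C:5]([CH2:8][CH2:7][CH:4]=[CH2:3])=[CH2:9]`

The molecule `C=CCCC(=C)SC` is a chain of six reacting carbons that runs C3, C4, C7, C8, C5, C9, written with labels as `CS[C:5]([CH2:8][CH2:7][CH:4]=[CH2:3])=[CH2:9]`. The two ends of the chain are methylene groups held by double bonds. C5 bears a methylthio group; C4 bears only hydrogen. C7 and C8 are the two saturated methylene carbons in the middle.

Which bonds must change? C3-C9 forms between the two chain ends, and C7-C8 breaks in the middle. C4-C7 rises to a double bond and C8-C5 rises to a double bond. C3-C4 drops to a single bond and C5-C9 drops to a single bond. The product `CS[C:5](=[CH2:8])[CH2:9][CH2:3][CH:4]=[CH2:7]` has the same connectivity as the starting molecule, with the methylthio group still on C5. The reacting atoms form a ring of six atoms at the transition state, in a chair shape.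

What would one expect from the structures alone? The forecaster reasoned that reactant and product should be almost equal in energy. It reasoned that the transition state should therefore lie midway along the path. The forecaster thought that bond making and bond breaking should be advanced to like extents, so that neither event would precede the other. It expected a single continuous passage over one saddle point. On the height, the forecaster argued that sulfur on C5 should stabilise radical-like or partly positive character at that carbon. It expected the barrier to lie somewhat below that of an unsubstituted parent diene.

Before any number, two conventions are needed. For the energies, the level is B3LYP-D3(BJ)/def2-SVP in the gas phase and the energies are given in electronic energy, unless something else is named; a barrier is counted from the minimum at the reactant end of the path. For the bonds, charges are IAO charges and bond orders are Wiberg bond orders in the IAO basis.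

Where do the two sigma bonds stand at the top of the path? The thing to look at is the pair of distances across the six-membered ring, C3-C9 on one side and C7-C8 on the other. According to the calculation, 49% into the stretch of the path in which the bonds change, the electronic energy at B3LYP-D3(BJ)/def2-SVP in the gas phase stands at 30.4 kcal/mol above the minimum at the reactant end of the path; C3-C9 is 1.85 Å long (bond order 0.63), C7-C8 is 1.82 Å long (0.65).

Where does the transition state lie? The calculation locates it by the progress of the bond changes: the blind forecast that the transition state would be central holds: judged by how far the bond changes have come, the transition state is central.

Do the two sigma bonds change together or one after the other? On the sequence, the forecast that the two bonds would change together along the path does not hold: along the path C7-C8 lags behind C3-C9.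

How high is the climb? The calculation gives a barrier of 30.4 kcal/mol in electronic energy above the minimum at the reactant end of the path at B3LYP-D3(BJ)/def2-SVP in the gas phase. On the same geometries, a second level gives a barrier of 35.4 kcal/mol in electronic energy above the minimum at the reactant end of the path at ωB97M-V/def2-TZVP//B3LYP-D3(BJ)/def2-SVP in the gas phase. On the height, the blind forecast of 32.0 kcal/mol for the barrier in electronic energy above the minimum at the reactant end of the path at B3LYP-D3(BJ)/def2-SVP in the gas phase came out 1.6 kcal/mol too high, which counts as a hit.

What remains at the product end of the stretch? Here the question is how the new junction between the former chain ends and the gap between the former middle carbons look once the bond changes are all but done. According to the calculation, 99% into the stretch of the path in which the bonds change, the electronic energy at B3LYP-D3(BJ)/def2-SVP in the gas phase stands at 8.9 kcal/mol above the minimum at the reactant end of the path; C3-C9 is 1.58 Å long (bond order 0.94), C7-C8 is 2.57 Å long (0.06).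

Does anything interrupt the passage between the two ends? On the shape of the path, the blind forecast that the path would run in one stage holds: the path runs in one stage.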